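A: Read the drawing: `C[C:5]1=[CH:9][C:8](=O)[C@H:6]1Oc1ccccc1>>C/[C:5]([CH:9]=[C:8]=O)=[CH:6]\Oc1ccccc1`. On the left is a ring of four carbons, C5, C9, C8 and C6. C5 carries the methyl group, C9 carries one hydrogen, and C8 is the carbonyl carbon. C6 carries the phenoxy group and one hydrogen, and it is bonded to both C5 and C8.

B: And on the right, which bonds have changed?

A: The ring is gone. C8-C6 breaks. C8-C9 rises to a double bond, C5-C6 rises to a double bond, and C9-C5 drops to a single bond. The methyl group stays on C5, the phenoxy group stays on C6, and the carbonyl oxygen stays on C8.

B: Name the step.

A: The step drawn here, read from left to right, is an electrocyclic ring opening of a cyclobutenone to a vinylketene.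

B: Where do the structures come from?

A: The saddle point and the minima on both sides were optimised at B3LYP-D3(BJ)/def2-SVP. Every other level here is a single point on those optimised structures.

B: Then two questions are open. How high is the saddle point above the reactant, and how far does each number differ from level to level?

A: Barriers are counted from the reactant at its lowest located minimum; unless something else is named they are given in electronic energy, in the gas phase, at B3LYP-D3(BJ)/def2-SVP. For this step, the calculation gives a barrier of 22.5 kcal/mol in electronic energy above the reactant at its lowest located minimum at B3LYP-D3(BJ)/def2-SVP in the gas phase. Beside it stands a reaction energy in electronic energy between the separate, relaxed molecules of the two sides at B3LYP-D3(BJ)/def2-SVP in the gas phase that comes to -2.8 kcal/mol.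

B: Keep the functional and change the basis set. What comes out?

A: That single point gives a barrier of 21.1 kcal/mol in electronic energy above the reactant at its lowest located minimum at B3LYP-D3(BJ)/def2-TZVP//B3LYP-D3(BJ)/def2-SVP in the gas phase. Set against B3LYP-D3(BJ)/def2-SVP, B3LYP-D3(BJ)/def2-TZVP//B3LYP-D3(BJ)/def2-SVP lowers the barrier, counted from the reactant at its lowest located minimum, by 1.4 kcal/mol, both in electronic energy in the gas phase. The step as a whole comes out with a reaction energy in electronic energy between the separate, relaxed molecules of the two sides at B3LYP-D3(BJ)/def2-TZVP//B3LYP-D3(BJ)/def2-SVP in the gas phase that comes to -4.9 kcal/mol.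

B: Now keep that basis set and change the functional. What is the result?

A: The next single point has a barrier of 24.6 kcal/mol in electronic energy above the reactant at its lowest located minimum at M06-2X/def2-TZVP//B3LYP-D3(BJ)/def2-SVP in the gas phase. Set against B3LYP-D3(BJ)/def2-SVP, M06-2X/def2-TZVP//B3LYP-D3(BJ)/def2-SVP raises the barrier, counted from the reactant at its lowest located minimum, by 2.1 kcal/mol, both in electronic energy in the gas phase. For the whole step there is a reaction energy in electronic energy between the separate, relaxed molecules of the two sides at M06-2X/def2-TZVP//B3LYP-D3(BJ)/def2-SVP in the gas phase that comes to -3.1 kcal/mol.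

B: One level remains, with a functional and a basis set of its own. What does it give?

A: The last single point yields a barrier of 26.2 kcal/mol in electronic energy above the reactant at its lowest located minimum at ωB97X-D/6-311+G(d,p)//B3LYP-D3(BJ)/def2-SVP in the gas phase. Set against B3LYP-D3(BJ)/def2-SVP, ωB97X-D/6-311+G(d,p)//B3LYP-D3(BJ)/def2-SVP raises the barrier, counted from the reactant at its lowest located minimum, by 3.7 kcal/mol, both in electronic energy in the gas phase. The step as a whole ends with a reaction energy in electronic energy between the separate, relaxed molecules of the two sides at ωB97X-D/6-311+G(d,p)//B3LYP-D3(BJ)/def2-SVP in the gas phase that comes to 0.9 kcal/mol.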